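Take the structures as drawn, and look at what sits on each reacting atom. One partner is `O=C1CC/[N+:3](=[CH:2]/c2ccc(F)cc2)[N-:9]1`. Its C2 carries a hydrogen and a phenyl ring with fluorine at the para position, and C2 is double-bonded to N3. N3 bears the positive formal charge and N9 the negative one, and you will see that these two nitrogens are bonded to each other. The ring in that molecule has five members. Walk round it from N9 and you meet a carbonyl carbon, then two methylene groups, then N3. N9 therefore sits right next to the carbonyl group, and N3 next to a methylene group. The other partner is `[CH2:8]=[O:6]`. Its C8 carries two hydrogens and is double-bonded to O6.

Now write the whole step: `O=C1CC/[N+:3](=[CH:2]/c2ccc(F)cc2)[N-:9]1.[CH2:8]=[O:6]>>O=C1CC[N:3]2[C@H:2](c3ccc(F)cc3)[O:6][CH2:8][N:9]12`.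

The step drawn here, read from left to right, is a 1,3-dipolar cycloaddition of an azomethine imine to a carbonyl group.

Read the right-hand side with care. Two bonds form, C2-O6 and N9-C8. C2-N3 drops to a single bond, and O6-C8 drops to a single bond. O6 now links C2 and C8, C8 stands between O6 and N9, and the drawn product carries no formal charges. The product has two five-membered rings, fused along the bond between the two nitrogens.

You need two conventions for the numbers. By bond order is meant the Wiberg bond order in the IAO basis. The level is B3LYP-D3(BJ)/def2-SVP in the gas phase, the energies are given in electronic energy and a barrier is counted from the complex of the two partners, unless something else is named.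

From here on, keep your eye on C2-O6 and N9-C8. 25% of the way along the stretch of the path in which the bonds change, the electronic energy at B3LYP-D3(BJ)/def2-SVP in the gas phase lies 7.5 kcal/mol above the complex of the two partners; C2-O6 measures 2.37 Å (bond order 0.08), N9-C8 measures 2.18 Å (0.23).

Where does the transition state lie? The transition state comes at 55% of the stretch of the path in which the bonds change.

How high is it? In the calculation the path has a 14.0 kcal/mol barrier in electronic energy above the complex of the two partners at B3LYP-D3(BJ)/def2-SVP in the gas phase. Beside it stands a 12.3 kcal/mol barrier in electronic energy above the complex of the two partners at ωB97M-V/def2-TZVP//B3LYP-D3(BJ)/def2-SVP in the gas phase.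

How far have the bond changes come at that point? Judged by how far the bond changes have come at the transition state, 43% on average (under 40% early, over 60% late), the transition state is central; the per cent of the stretch says where it lies on the way, which is another measure.

Now look again at C2-O6 and N9-C8. 76% of the way along the stretch of the path in which the bonds change, the electronic energy at B3LYP-D3(BJ)/def2-SVP in the gas phase lies 7.7 kcal/mol above the complex of the two partners; C2-O6 measures 1.80 Å (bond order 0.60), N9-C8 measures 1.61 Å (0.81). The path goes on beyond the point at 76% of that stretch: the energy there is still 20.0 kcal/mol above the minimum at the product end of the path. The calculation finds a reaction energy that comes to -12.3 kcal/mol in electronic energy between the minima at the two ends of the path at B3LYP-D3(BJ)/def2-SVP in the gas phase. On the same geometries the more reliable ωB97M-V/def2-TZVP gives this step a reaction energy of -20.5 kcal/mol.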